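The starting material `[CH3:5][C@H:3](C#N)[CH2:7][CH2:4]O` carries a cyano group on C3, and C3 also bears the methyl carbon C5 with its hydrogen H5. The other neighbour of C3 is the methylene carbon C7. C7 is joined to C4, and C4 holds the hydroxyl group and the hydrogen H4. With labels the whole change is `N#C[C@@H:3]([CH3:5])[CH2:7][CH2:4]O>>N#C[CH:3]=[CH2:5].O[CH:4]=[CH2:7].[H][H]`. Three fragments come out of one molecule: `[CH2:5]=[CH:3]C#N`, `[CH2:7]=[CH:4]O` and `[H][H]`. To get there, C3-C7 breaks, C5-H5 breaks and C4-H4 breaks, while H5-H4 forms. C5-C3 rises to a double bond, and C7-C4 rises to a double bond. The six reacting atoms H5, C5, C3, C7, C4 and H4 make up a ring at the transition state.

What would one expect from these structures alone? The forecaster reasoned that the bonds to be given up are strong and unpolarised single bonds, so the barrier should be very high. It thought that the cyano group on C3 and the hydroxyl group on C4 could help somewhat, and it expected this help to leave the basic picture unchanged. The forecaster judged the step to be strongly uphill, so the transition state should look like the products. Among the hydrogen motions it expected the loss of H5 from C5 to run ahead of the pairing of H5 with H4. The forecaster reasoned that the hydrogen-hydrogen bond would only be completed once both hydrogens were essentially free. It expected no hidden resting place on the way, so the path should run through in a single continuous stage.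

Now the path itself, walked from the reactant end. Two conventions are needed for it. For the energies, what follows is electronic energy at B3LYP-D3(BJ)/def2-SVP in the gas phase wherever nothing else is named, with each barrier counted from the minimum at the reactant end of the path. For the bonds, the bond orders are of Wiberg's kind, in the IAO basis.

A good place to stop is near the middle of the stretch, with an eye on the four bonds that are made or given up. There, 49% into the stretch of the path in which the bonds change, the electronic energy at B3LYP-D3(BJ)/def2-SVP in the gas phase stands at 83.9 kcal/mol above the minimum at the reactant end of the path; H5-H4 is 1.04 Å long (bond order 0.33), C5-H5 is 1.37 Å long (0.57), C3-C7 is 2.36 Å long (0.47), C4-H4 is 1.45 Å long (0.51).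

Where does the top of the hill lie from here? The calculation puts the transition state lies at 59% of the stretch of the path in which the bonds change. On that point, the blind forecast that the transition state would be late holds: judged by how far the bond changes have come, the transition state is late.

How high is that top? The calculation gives an 87.3 kcal/mol barrier in electronic energy above the minimum at the reactant end of the path at B3LYP-D3(BJ)/def2-SVP in the gas phase. With the second functional on the same geometries it gives a 96.7 kcal/mol barrier in electronic energy above the minimum at the reactant end of the path at ωB97M-V/def2-TZVP//B3LYP-D3(BJ)/def2-SVP in the gas phase. On the height, the blind forecast of 78.0 kcal/mol for the barrier in electronic energy above the minimum at the reactant end of the path at B3LYP-D3(BJ)/def2-SVP in the gas phase came out 9.3 kcal/mol too low.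

Beyond the top, the thing to watch is the distance between the two hydrogens, and what remains of their ties to carbon. On the product side, 77% into the stretch of the path in which the bonds change, the electronic energy at B3LYP-D3(BJ)/def2-SVP in the gas phase stands at 82.1 kcal/mol above the minimum at the reactant end of the path; H5-H4 is 0.79 Å long (bond order 0.81), C5-H5 is 1.73 Å long (0.14), C3-C7 is 2.47 Å long (0.13), C4-H4 is 1.83 Å long (0.10).

Do the two hydrogens leave their carbons one by one? According to the calculation, along the path C4-H4 and C5-H5 change together. On the sequence that the forecaster named, the blind forecast that C5-H5 would change before H5-H4 along the path has the numbers leaning in its favour: the bond orders put C5-H5 ahead, though the lead is not large enough on every measure for a firm call. On the overall course, the forecast that the path would run in one stage holds: along the path the bonds change in one stage.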